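When the diazo ester `CC(C)(C)OC(=O)[CH:6]=[N+:2]=[N-:4]` adds to the alkyne `FC[C:5]#[CH:1]`, which alkyne carbon ends up bonded to the diazo carbon C6? In the diazo ester, C6 carries one hydrogen and the tert-butyl ester group and is bonded to N2, the middle atom of the diazo unit, with N4 at its end. The alkyne is unsymmetrical: C1 is the terminal carbon and bears hydrogen, and C5 bears the fluoromethyl group. Each end of the three-atom unit has to bond to one alkyne carbon, and there are two ways to pair them.

On the substituted carbon at nitrogen path, drawn as `CC(C)(C)OC(=O)[CH:6]=[N+:2]=[N-:4].FC[C:5]#[CH:1]>>CC(C)(C)OC(=O)[C@@H:6]1[N:2]=[N:4][C:5](CF)=[CH:1]1`, C6-C1 and N4-C5 form, and the carbon bearing the fluoromethyl group ends up next to N4. On the substituted carbon at carbon path, drawn as `CC(C)(C)OC(=O)[CH:6]=[N+:2]=[N-:4].FC[C:5]#[CH:1]>>CC(C)(C)OC(=O)[C@H:6]1[N:2]=[N:4][CH:1]=[C:5]1CF`, C6-C5 and N4-C1 form, and that same carbon ends up next to C6. Either way two bonds form, C6-N2 drops to a single bond, and C1-C5 ends as a double bond. The products `CC(C)(C)OC(=O)[C@H]1C=C(CF)N=N1` and `CC(C)(C)OC(=O)[C@H]1N=NC=C1CF` are isomers, each with a ring of five atoms holding a nitrogen-nitrogen double bond. Two questions stand open. Which pair of bonds comes with the smaller barrier? And what distinguishes the two transition states?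

Progress along the new bonds is read from bond orders, and bond orders are Wiberg bond orders in the IAO basis, at B3LYP-D3(BJ)/def2-SVP. Start with the substituted carbon at nitrogen path, where the reacting atoms form a ring of five atoms and the ester carbonyl is s-trans. The optimised structure has C6-C1 at 2.17 Å and N4-C5 at 2.32 Å at the transition state of the substituted carbon at nitrogen path. How far have these bonds come? C6-C1 has covered 33% of the way to its product bond order, and N4-C5 has covered 23% of the way to its product bond order.

Now the substituted carbon at carbon path, again with a ring of five reacting atoms and an s-trans ester carbonyl. Its saddle point shows C6-C5 at 2.27 Å and N4-C1 at 2.18 Å at the transition state of the substituted carbon at carbon path. Here, C6-C5 has covered 29% of the way to its product bond order, and N4-C1 has covered 29% of the way to its product bond order.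

How high does each path reach? Unless the sentence names something else, read every energy as electronic energy at ωB97M-V/def2-TZVP on geometries from B3LYP-D3(BJ)/def2-SVP in the gas phase and every barrier as measured from the separated molecules. Between the two paths, going from the substituted carbon at carbon path to the substituted carbon at nitrogen path lowers the barrier in electronic energy above the separated molecules at ωB97M-V/def2-TZVP//B3LYP-D3(BJ)/def2-SVP in the gas phase by 1.3 kcal/mol, from 17.1 kcal/mol to 15.8 kcal/mol. The substituted carbon at nitrogen path is favoured over the substituted carbon at carbon path, of the paths computed.

What distinguishes the two saddle points? Within one of them the new bonds can be compared directly: at the transition state of the substituted carbon at carbon path, C6-C5 and N4-C1 are about equally far along. As for their position along the reaction, the transition state is early in both paths. The two products offer a further comparison, and the reaction energy in electronic energy between the separate, relaxed molecules of the two sides at ωB97M-V/def2-TZVP//B3LYP-D3(BJ)/def2-SVP in the gas phase on the substituted carbon at carbon path, -50.6 kcal/mol, and that on the substituted carbon at nitrogen path, -50.6 kcal/mol, are about the same. One further pair of barriers remains: the barrier in electronic energy above the separated molecules at B3LYP-D3(BJ)/def2-SVP in the gas phase on the substituted carbon at carbon path, 12.9 kcal/mol, and that on the substituted carbon at nitrogen path, 12.2 kcal/mol, are about the same.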